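Notes to self on `c1cc([C:5](/[CH:3]=[CH:1]\[CH:7]=[CH2:2])=[CH2:8])ccn1>>c1cc([C:5]2=[CH:3][CH:1]=[CH:7][CH2:2][CH2:8]2)ccn1`. Start with what the drawing shows. The reactant `[CH2:2]=[CH:7]/[CH:1]=[CH:3]\[C:5](=[CH2:8])c1ccncc1` is an open chain of six carbons, running C8, C5, C3, C1, C7, C2. Both ends, C8 and C2, are methylene groups. C5 is the only chain atom with a substituent: it carries the pyridyl ring, attached through the ring carbon opposite the nitrogen. C3, C1 and C7 each carry one hydrogen. The middle double bond, C1-C3, is drawn cis, so the two chain ends lie on the same side of it.

The product `[CH:1]1=[CH:7][CH2:2][CH2:8][C:5](c2ccncc2)=[CH:3]1` has a six-membered carbon ring with the pyridyl group still on C5. One bond is new: C2-C8 forms. The rest is a shift of the double bonds. C2-C7 drops to a single bond, C1-C3 drops to a single bond, C5-C8 drops to a single bond. C7-C1 rises to a double bond and C3-C5 rises to a double bond. No bond breaks outright.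

What would one expect without any numbers? The forecaster reasoned that this is a thermal ring closure of a triene in which all six chain carbons should take part at once. It thought that the cis middle bond would let the ends meet with no double bond having to isomerise. The forecaster argued that the new bond and the shift of the double bonds would be a single event with no intermediate, so the path should run in one stage. On the substituent, the forecaster reasoned that the pyridyl group would stay conjugated with the chain on both sides of the step, so it should change the barrier only slightly. It expected a barrier close to that of the unsubstituted triene, perhaps slightly raised. For the position, the forecaster judged that the transition state should be central.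

Now the calculation. Conventions, once: the level is B3LYP-D3(BJ)/def2-SVP in the gas phase and the energies are given in electronic energy, unless something else is named; a barrier is counted from the minimum at the reactant end of the path. Also, bond orders are Wiberg bond orders in the IAO basis and charges are IAO charges.

The thing to watch along the path is the gap between the two methylene ends. At the top of the profile, at 50% of the stretch of the path in which the bonds change the electronic energy at B3LYP-D3(BJ)/def2-SVP in the gas phase is 18.6 kcal/mol above the minimum at the reactant end of the path, with C2-C8 at 2.27 Å (bond order 0.42). For the location of the saddle point, the blind forecast that the transition state would be central holds: judged by how far the bond changes have come, the transition state is central.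

Next look near the product end, where the ring is drawn closed. There, at 96% of the stretch of the path in which the bonds change the electronic energy at B3LYP-D3(BJ)/def2-SVP in the gas phase is 7.4 kcal/mol below the minimum at the reactant end of the path, with C2-C8 at 1.70 Å (bond order 0.95).

How many stages does the profile have? The blind forecast that the path would run in one stage holds: the path runs in one stage.

That leaves the height. The climb comes out as an 18.6 kcal/mol barrier in electronic energy above the minimum at the reactant end of the path at B3LYP-D3(BJ)/def2-SVP in the gas phase. A single-point energy on the same geometries yields a 23.3 kcal/mol barrier in electronic energy above the minimum at the reactant end of the path at ωB97M-V/def2-TZVP//B3LYP-D3(BJ)/def2-SVP in the gas phase. Regarding the height, the blind forecast of 30.0 kcal/mol for the barrier in electronic energy above the minimum at the reactant end of the path at B3LYP-D3(BJ)/def2-SVP in the gas phase was 11.4 kcal/mol too high.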